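`c1ccc([C:1]2=[N:2][C@@H:3](C3CC3)[CH2:7]2)cc1`

As drawn, a phenyl group sits on C1 and a cyclopropyl group on C3, and these are the two substituents on the reacting atoms. C3 also carries one hydrogen and is a stereocentre in the starting material. C7 is a methylene carbon with two hydrogens and no further group, and N2 carries no substituent at all. The reactant `c1ccc(C2=N[C@@H](C3CC3)C2)cc1` is a four-membered ring of three carbons and one nitrogen, with one double bond in that ring. In the labelled structure, `c1ccc([C:1]2=[N:2][C@@H:3](C3CC3)[CH2:7]2)cc1`, the ring runs from C1 to N2, on to C3, on to C7 and back to C1, and the double bond joins C1 and N2. The phenyl group therefore stands on a carbon of the double bond, while the cyclopropyl group stands on the saturated carbon bonded to the nitrogen.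

The reaction is written `c1ccc([C:1]2=[N:2][C@@H:3](C3CC3)[CH2:7]2)cc1>>c1ccc([C:1](/[N:2]=[CH:3]/C2CC2)=[CH2:7])cc1`. In this one step, C7-C3 breaks and the ring opens. C7-C1 rises to a double bond, N2-C3 rises to a double bond, and C1-N2 drops to a single bond. No hydrogen moves, and neither structure has a formal charge. The product `C=C(/N=C/C1CC1)c1ccccc1` is an open chain, drawn with labels as `c1ccc([C:1](/[N:2]=[CH:3]/C2CC2)=[CH2:7])cc1`, which runs C7, C1, N2, C3 and has the nitrogen in its interior. The phenyl group stays on C1, which now carries the terminal methylene carbon C7. The cyclopropyl group stays on C3, which keeps its one hydrogen and is now a doubly bonded carbon, drawn in the (E) form. The phenyl ring and the cyclopropyl ring are intact in both structures.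

This reaction's class has a card, which rests on 34 reactions of our own computing; each is, as drawn, a four-electron ring opening of a 1-azetine, and has a path that joins its two ends; all of them are computed here along the path that forms the new stereogenic double bond in the (E) form, and start from a 2-phenyl-1-azetine with a group at position 4 or a 1-azetine with a group at position 3. The level is ωB97M-V/def2-TZVP//B3LYP-D3(BJ)/def2-SVP in the gas phase, the energies are electronic, and a barrier counts from the minimum at the reactant end of the path. Eight of ten barriers of the card lie between 27.8 kcal/mol and 36.4 kcal/mol; the median is 33.6 kcal/mol. As an estimate for a member left out, the median of the others has a mean absolute error of 2.9 kcal/mol; for 41% of the members it lies within two kcal/mol. For this reaction the estimate, the median of the other members, is 33.8 kcal/mol. The calculation gives a barrier of 33.0 kcal/mol. That lies inside the span of the card's middle eight tenths. The estimate is 0.8 kcal/mol too high; this miss is smaller than the card's mean error, 2.9 kcal/mol. At the saddle point, for C7-C3 eight of ten of the card's reactions have 2.08 Å to 2.12 Å, the card estimates 2.10 Å, and the calculation gives 2.10 Å. Judged by how far the bond changes have come, the transition state is central.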